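How do I read this reaction, bond by bond, from one end to the other: `C=CC[N:2]=[N+:6]=[N-:9].COC(=O)OC[C:5]#[CH:4]>>C=CC[n:2]1[n:6][n:9][cH:4][c:5]1COC(=O)OC`?

Let us begin with the bonds that have to be made. Two bonds form, N2-C5 and N9-C4, and nothing is drawn as breaking. N2 is the azide nitrogen that carries the allyl group. N9 is the nitrogen at the open end of the azide, with the formal negative charge, and N6, with the formal positive charge, stands between the two. On the other molecule, C4 is the alkyne carbon that bears the hydrogen, and C5 is the alkyne carbon that bears the methylene group leading to the methyl carbonate.

The molecule on the right of the arrow holds a ring of five atoms. Going round it, you meet N2, N6, N9, C4 and C5, and then N2 again. The allyl group stays on N2 and the methyl carbonate chain stays on C5, so the two groups end up on neighbouring ring atoms. The double bond of the allyl group is drawn alike on both sides, and so is the carbonate. Two links already in place also deserve a look. C5-C4 is drawn triple on the left and stands inside the ring on the right, and N6-N9 belongs to the azide on the left and to the ring on the right.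

As drawn, from left to right, this step is a 1,3-dipolar cycloaddition of an azide to an alkyne.

Now, for the walk along the path, two conventions. The setting, unless another is named: electronic energy, B3LYP-D3(BJ)/def2-SVP, the gas phase; a barrier is measured from the complex of the two partners. Bond orders are Wiberg bond orders in the IAO basis and charges are IAO charges.

Follow N2 with C5, and N9 with C4. In the calculation, 24% into the stretch of the path in which the bonds change, the electronic energy at B3LYP-D3(BJ)/def2-SVP in the gas phase stands at 17.6 kcal/mol above the complex of the two partners; N2-C5 is 2.29 Å long (bond order 0.20), N9-C4 is 2.19 Å long (0.25).

Where does the transition state lie? The transition state comes at 30% of the stretch of the path in which the bonds change.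

How high is that transition state? The calculation gives a barrier of 18.1 kcal/mol at B3LYP-D3(BJ)/def2-SVP in the gas phase, in electronic energy, above the complex of the two partners. Beside it stands a barrier of 22.8 kcal/mol at ωB97M-V/def2-TZVP//B3LYP-D3(BJ)/def2-SVP in the gas phase, in electronic energy, above the complex of the two partners.

How far have the two forming bonds come there? At the transition state the two forming bonds stand, on average, at 22% of their change in bond order; under 40% counts as early and over 60% as late, so it is early; the per cent of the stretch measures something else, the place on the way. Along the path the bonds change in one stage.

Now look again at N2-C5 and N9-C4, and at the ring atoms around them. Then, on the computed path, 97% into the stretch of the path in which the bonds change, the electronic energy at B3LYP-D3(BJ)/def2-SVP in the gas phase stands at 56.1 kcal/mol below the complex of the two partners; N2-C5 is 1.51 Å long (bond order 1.13), N9-C4 is 1.39 Å long (1.29).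

At 97% of that stretch the path is not yet at its end: the energy there lies 14.9 kcal/mol above the minimum at the product end of the path. The step carries a -71.0 kcal/mol reaction energy at B3LYP-D3(BJ)/def2-SVP in the gas phase, in electronic energy, between the minima at the two ends of the path.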